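`[Pd:5]([Br:1])([C@H:4]([CH2:3]c1cc(cc(Cl)c1C(OCc1nc(sc1)N)=O)Cl)C(=O)OC)<-[P:6](C1CCCCC1)(c1ccccc1-c1c(OC)cccc1OC)C1CCCCC1`

A: Pd5 keeps P6 and Br1 through this step, the chlorinated aryl stays on C3, and the methyl ester stays on C4.

B: Here is the step: `[Pd:5]([Br:1])([C@H:4]([CH2:3]c1cc(cc(Cl)c1C(OCc1nc(sc1)N)=O)Cl)C(=O)OC)<-[P:6](C1CCCCC1)(c1ccccc1-c1c(OC)cccc1OC)C1CCCCC1>>[PdH:5]<-1(<-[P:6](C2CCCCC2)(C2CCCCC2)c2c(-c3c(cccc3OC)OC)cccc2)([Br:1])<-[CH:3](c2cc(Cl)cc(c2C(=O)OCc2csc(N)n2)Cl)=[CH:4]1C(OC)=O`

A: As drawn, the step is a beta-hydride elimination at palladium.

B: Where do the numbers come from?

A: The geometries and energies were computed with a neural network potential, OrbMol v2.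

B: What sits on the metal?

A: In the starting complex Pd5 holds a dimethoxybiphenylyl dicyclohexylphosphine and bromide. At the start H3 and C3 are held by Pd5 in an agostic contact that is not drawn.

B: And what changes?

A: By the drawing, Pd5-H3 forms, and C3-H3 breaks; C3 joins Pd5 as part of the bound alkene. At the end the two groups on the bound alkene stand on opposite sides of the double bond. On Pd5, C4 lies opposite P6 at the start and the former H3 opposite Br1 at the end, and no rearranged form was examined.

B: The forecaster had the structures, the kind of step and a remark on the starting form, and no number. It reasoned that the agostic contact had already paid much of the cost of bringing H3 to Pd5, which left only a small climb. It took Pd5 as a neutral palladium centre of moderate appetite for electrons, held at low coordination by the large phosphine, with H3 comfortable opposite bromide. It judged that the ester on C4 steadied the Pd5-C4 bond and that the shift toward a side-on hold added a little to the barrier, while the aryl on C3 added some strain and its chlorines helped polarise C3-H3. It saw an electron-poor alkene accepting electrons from the metal yet held weakly opposite the phosphine, which put the end modestly uphill of the start. It pictured a fairly late saddle, with Pd5-H3 almost a finished hydride and C3-H3 well broken.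

A: Now the calculation. OrbMol v2 imitates ωB97M-V/def2-TZVPD; a small network taught at this level on similar steps corrected its electronic energies.

B: Then the energies.

A: Numbers mean gas-phase electronic energy, measured from the starting form. The step takes a climb of 4.8 kcal/mol to the saddle point. The barrier is that of one starting conformer. For the barrier the forecast stood at 7.0 kcal/mol, 2.2 kcal/mol too high. The second minimum sits 2.8 kcal/mol above the first. The guess of 4.0 kcal/mol for end minus start proved 1.2 kcal/mol too high. One barrier of the step, forward or back, is near the error of the method. Zero-point energy is missing from the electronic energies, and a hydrogen moves in this step.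

B: And the moving hydrogen?

A: C3-H3 is 1.18 Å in the reactant form and 1.70 Å at the saddle point. The guess of 1.50 Å for C3-H3 at the saddle point proved 0.20 Å too short. Pd5-H3 moves from 1.56 Å in the transition state to 1.53 Å in the product form. On Pd5-H3 at the saddle the forecaster offered 1.62 Å, which is 0.06 Å too long.

B: What do the other bonds do?

A: In the reactant form Pd5-C3 is 2.33 Å, at the transition state 2.24 Å. Pd5-C4 passes from 2.04 Å in the reactant form to 2.15 Å in the transition state and to 2.29 Å in the product form. C4-C3 is 1.48 Å in the reactant form, 1.41 Å at the saddle point and 1.37 Å in the product form. In the reactant form Pd5-P6 is 2.40 Å, at the transition state 2.34 Å, in the product form 2.28 Å. Pd5-Br1 runs from 2.44 Å through 2.51 Å at the saddle point to 2.55 Å. In the reactant form the angle C4-Pd5-Br1 is 91°, at the transition state 89°, in the product form 81°.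

B: How far does the study reach?

A: Just this one step of the cycle was calculated.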